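How high is the barrier of this step? Start with the drawing, and read what sits on the metal.

`[RhH:3]<-1(<-[C-:5]#[O+])(<-[C-]#[O+])(<-[P](C(C)C)(C(C)C)C(C)C)<-[CH2:2]=[CH:4]1C/N=C(\n1c(C)cc(C(=O)OC)n1)c1ccccc1>>[Rh:3]([C@H:4]([CH3:2])C/N=C(/c1ccccc1)n1c(C)cc(n1)C(OC)=O)(<-[C-:5]#[O+])(<-[C-]#[O+])<-[P](C(C)C)(C(C)C)C(C)C`

Both geometries and energies were computed with a neural network potential named OrbMol v2. An arrow marks a ligand atom that lends electrons to the metal, and neighbouring carbons with arrows are held side-on as one unit. In the starting complex Rh3 bears triisopropylphosphine and two carbon monoxide ligands. Rh3 also holds H3 and the alkene C2-C4, and C4 carries the side chain: a methylene group, an imine nitrogen, then a carbon bearing a phenyl ring and a pyrazole ring. That pyrazole, joined through nitrogen, has a methyl group and a methyl ester. What happens here is a hydride shift from rhodium to the end carbon of a bound alkene. As drawn, C2-H3 forms, and Rh3-H3 and Rh3-C2 break. At the start the alkene lies across the line from Rh3 to H3, so its turn is part of the climb. One arrangement of the ligands was computed.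

A forecaster made a blind call on this step; it saw the kind of step, the drawing and a short note on the start, and no number. It pictured the alkene lying in the plane of the metal's ligands, with H3 apart from C2 until the alkene turned, and it charged that turn to the carbon monoxide ligands, which already competed for the metal's electrons. Those same ligands, it reasoned, left the metal poor in electrons and the hydride easy to pass on, while the phosphine pushed back only a little. It judged the insertion itself a compact, cheap event, then added a cost for putting the metal on the substituted carbon C4, where the phosphine and the long side chain crowded the new alkyl. For the end it pictured a roughly square-planar alkyl that traded a strong metal-hydrogen bond and the alkene pi bond for a carbon-hydrogen bond and a weaker metal-carbon bond, and it called the step mildly downhill. At the transition state it kept H3 tight on the metal and still far from C2, an early structure.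

What did the calculation find? OrbMol v2 aims to copy ωB97M-V/def2-TZVPD, and a small network taught at that level on similar steps corrected the electronic energies. Now to the energies. Values are gas-phase electronic energy, measured from the starting minimum. The step passes through a saddle point 13.3 kcal/mol above the start. A single starting conformer stands behind the barrier. The guess for the barrier, 12.0 kcal/mol, came out 1.3 kcal/mol too low. The step ends 3.2 kcal/mol below its start, and that leaves a return barrier of 16.5 kcal/mol. The forecast of -3.0 kcal/mol for end minus start proved 0.2 kcal/mol too high. Zero-point energy is not part of the electronic energies, and a hydrogen moves in this step.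

What does the saddle point look like? Rh3-H3 moves from 1.56 Å at the start to 1.62 Å in the transition structure, and Rh3-C2 is 2.25 Å at the saddle. The guess of 1.64 Å for Rh3-H3 in the transition state ended up 0.02 Å too long. C2-H3 moves from 1.59 Å at the saddle to 1.09 Å at the end. On C2-H3 at the saddle point the forecaster said 1.72 Å, which is 0.13 Å too long. C4-C2 passes from 1.39 Å through 1.43 Å at the saddle to 1.54 Å, and Rh3-C4 stands at 2.15 Å at the saddle point. At the saddle point the angle C4-Rh3-H3 comes to 77°, and at the transition state the angle Rh3-H3-C2 comes to 89°. Rh3-C5 goes from 1.92 Å at the start to 1.96 Å at the saddle point. The earlier and later steps of the cycle were not computed.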